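In `Cl[C:8]1=[CH:3][CH:5]=[CH:9]C1.NC(=O)[CH:1]=[CH2:7]>>NC(=O)[C@@H:1]1[C@@:8]2(Cl)C[C@H:9]([CH:5]=[CH:3]2)[CH2:7]1` the bonds to be made are C8-C1 and C9-C7, and as drawn no bond breaks outright.

The step drawn here, read from left to right, is a Diels-Alder reaction.

What are the two molecules? One partner, `Cl[C:8]1=[CH:3][CH:5]=[CH:9]C1`, is a chlorocyclopentadiene: a five-membered carbon ring with double bonds between C8 and C3 and between C5 and C9. A single bond joins C3 to C5, and an unlabelled methylene carbon closes the ring between C9 and C8. Chlorine sits on C8, while C3, C5 and C9 each bear one hydrogen. The other partner, `[CH2:7]=[CH:1]C(N)=O`, is acrylamide, with its double bond between C1 and C7. C1 carries the amide group and one hydrogen, and C7 is the methylene end.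

Which atoms meet? C8, the diene end that bears chlorine, meets C1, the alkene carbon that bears the amide group. C9, the other diene end, meets C7.

What becomes of the double bonds? C8-C3 drops to a single bond, and so do C5-C9 and C1-C7. C3-C5 rises to a double bond. At the saddle point the reacting atoms form a ring of six atoms, and the shape is endo, with the amide's carbonyl group s-cis to the C1-C7 double bond.

What is new in the product? `NC(=O)[C@H:1]1[CH2:7][C@H:9]2[CH:5]=[CH:3][C@:8]1(Cl)C2` holds a new six-membered carbon ring, which the old methylene carbon bridges between C8 and C9. C8 now bears chlorine and no hydrogen, and C1 keeps the amide group. As drawn, C1, C8 and C9 are stereocentres.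

On geometries from B3LYP-D3(BJ)/def2-SVP throughout: electronic energies in the gas phase, with barriers from the separated molecules.

This step's barrier is 5.6 kcal/mol at B3LYP-D3(BJ)/def2-SVP and 10.1 kcal/mol at B3LYP-D3(BJ)/def2-TZVP: it moves by +4.5 kcal/mol.

Over 3,831 steps of the class, computed alike, that change has a median of +4.1 kcal/mol; its middle eight tenths run from +3.3 kcal/mol to +5.1 kcal/mol: this step lies inside that span.

The barrier at B3LYP-D3(BJ)/def2-SVP with the class's median added came within 1.0 kcal/mol of the barrier at B3LYP-D3(BJ)/def2-TZVP in eight of ten or more of these steps: allow for as much on a next step of the class.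

For this step too the sum came within the allowance: 9.7 kcal/mol, 0.4 kcal/mol from its barrier at B3LYP-D3(BJ)/def2-TZVP.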